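`F[C:2]([CH:1]=[CH2:4])=[CH2:6].O=C[C:7](Cl)=[CH2:9]`

At the saddle point the reacting atoms C1, C2, C6, C7, C9 and C4 form a ring of six, with the diene s-cis and the approach endo. The diene is `F[C:2]([CH:1]=[CH2:4])=[CH2:6]`, which bears fluorine on C2. Its partner is `O=C[C:7](Cl)=[CH2:9]`, in which C7 carries both chlorine and the aldehyde group and C9 is an unsubstituted methylene end. Two bonds form: C4-C9 is a new bond, and C6-C7 is a new bond. Within the diene, C4-C1 drops to a single bond and C2-C6 drops to a single bond, while C1-C2 rises to a double bond. In the other molecule C9-C7 drops to a single bond. The product `O=C[C@@:7]1(Cl)[CH2:6][C:2](F)=[CH:1][CH2:4][CH2:9]1` is a cyclohexene with fluorine on the ring double bond and a carbon, C7, that holds four different groups.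

The structures say which bonds change; they are silent on the energy. How high does the saddle point lie above the two separate molecules, and how much energy does ring closure set free? A further question belongs to any quoted barrier: what does the number become when the energy is evaluated by another method on structures that stay as they were optimised? One convention is needed beforehand: unless something else is named, an energy here is an electronic energy at B3LYP-D3(BJ)/def2-SVP in the gas phase, and a barrier is counted from the separated molecules.

At the geometry's own level, the optimised structures yield a barrier of 9.5 kcal/mol in electronic energy above the separated molecules at B3LYP-D3(BJ)/def2-SVP in the gas phase. For the whole step the same calculation returns a reaction energy of -47.6 kcal/mol in electronic energy between the separate, relaxed molecules of the two sides at B3LYP-D3(BJ)/def2-SVP in the gas phase.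

What do the other methods give for these same structures? The discussion takes them one at a time. The calculation comes out with a barrier of 13.0 kcal/mol in electronic energy above the separated molecules at M06-2X/6-31G(d)//B3LYP-D3(BJ)/def2-SVP in the gas phase, beside a reaction energy of -52.4 kcal/mol in electronic energy between the separate, relaxed molecules of the two sides at M06-2X/6-31G(d)//B3LYP-D3(BJ)/def2-SVP in the gas phase. As for the difference, in electronic energy in the gas phase, the change from B3LYP-D3(BJ)/def2-SVP to M06-2X/6-31G(d)//B3LYP-D3(BJ)/def2-SVP raises the barrier, counted from the separated molecules, by 3.5 kcal/mol.

Next in the series stands a barrier of 16.9 kcal/mol in electronic energy above the separated molecules at ωB97X-D/def2-TZVP//B3LYP-D3(BJ)/def2-SVP in the gas phase, accompanied by a reaction energy of -47.0 kcal/mol in electronic energy between the separate, relaxed molecules of the two sides at ωB97X-D/def2-TZVP//B3LYP-D3(BJ)/def2-SVP in the gas phase. In electronic energy in the gas phase, the change from B3LYP-D3(BJ)/def2-SVP to ωB97X-D/def2-TZVP//B3LYP-D3(BJ)/def2-SVP raises the barrier, counted from the separated molecules, by 7.4 kcal/mol.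

The series closes with a barrier of 17.2 kcal/mol in electronic energy above the separated molecules at ωB97M-V/def2-TZVP//B3LYP-D3(BJ)/def2-SVP in the gas phase, and with it a reaction energy of -48.3 kcal/mol in electronic energy between the separate, relaxed molecules of the two sides at ωB97M-V/def2-TZVP//B3LYP-D3(BJ)/def2-SVP in the gas phase. In electronic energy in the gas phase, the change from B3LYP-D3(BJ)/def2-SVP to ωB97M-V/def2-TZVP//B3LYP-D3(BJ)/def2-SVP raises the barrier, counted from the separated molecules, by 7.7 kcal/mol.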